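`Cl[c:3]1[cH:6][cH:2][cH:8][c:9]([O:13][CH2:10][CH:7]=[CH2:5])[cH:12]1`

Two bonds carry this step. C12-C5 forms. O13-C10 breaks. I start from `[CH2:5]=[CH:7][CH2:10][O:13][c:9]1[cH:8][cH:2][cH:6][c:3](Cl)[cH:12]1`, an allyl ether on a ring that also bears chlorine, and I must reach `C=CC[C@H]1C(=O)C=CC=C1Cl`.

I walk the labels. O13 sits on C9. C10 hangs on O13, then comes C7, then the terminal C5. C12 is the ring carbon between C9 and C3, and C3 bears the chlorine. Counting C12, C9, O13, C10, C7, C5 gives six atoms, so at the saddle point the reacting atoms form a ring of six, and the calculation finds it in a chair shape.

Now the rest of the bookkeeping. C9-O13 rises to a double bond. C10-C7 rises to a double bond. C7-C5 drops to a single bond. The allyl group has turned end for end: C5 is now on the ring and C10 is the free methylene end. C12 keeps its hydrogen and takes C5, so it has four single bonds in the product and is a stereocentre. The ring is left as a dienone with drawn double bonds at C8-C2 and C6-C3.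

That settles the structures. The geometries come next. The saddle point and the minima on both sides were optimised at B3LYP-D3(BJ)/def2-SVP; every other level is a single point on those geometries.

My questions are these. How high is the barrier at the geometry's own level? What do the other two functionals make of the same saddle point? Which way does each number move?

The convention, before any energy: barriers are counted from the reactant at its lowest located minimum; unless something else is named they are given in electronic energy, in the gas phase, at B3LYP-D3(BJ)/def2-SVP.

I begin at home, where the calculation gives a barrier of 32.8 kcal/mol in electronic energy above the reactant at its lowest located minimum at B3LYP-D3(BJ)/def2-SVP in the gas phase.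

Next functional: the calculation gives a barrier of 41.7 kcal/mol in electronic energy above the reactant at its lowest located minimum at M06-2X/def2-SVP//B3LYP-D3(BJ)/def2-SVP in the gas phase.

Then the third, and the calculation gives a barrier of 35.9 kcal/mol in electronic energy above the reactant at its lowest located minimum at PBE0-D3(BJ)/def2-SVP//B3LYP-D3(BJ)/def2-SVP in the gas phase.

Now the reaction energies, in the same order. At home the calculation gives a reaction energy of 8.3 kcal/mol in electronic energy between the separate, relaxed molecules of the two sides at B3LYP-D3(BJ)/def2-SVP in the gas phase. The second functional yields a reaction energy of 10.6 kcal/mol in electronic energy between the separate, relaxed molecules of the two sides at M06-2X/def2-SVP//B3LYP-D3(BJ)/def2-SVP in the gas phase. The third yields a reaction energy of 8.1 kcal/mol in electronic energy between the separate, relaxed molecules of the two sides at PBE0-D3(BJ)/def2-SVP//B3LYP-D3(BJ)/def2-SVP in the gas phase.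

Only the shifts remain. By the calculation, going from B3LYP-D3(BJ)/def2-SVP to M06-2X/def2-SVP//B3LYP-D3(BJ)/def2-SVP, in electronic energy in the gas phase, raises the barrier, counted from the reactant at its lowest located minimum, by 8.9 kcal/mol. Likewise, going from B3LYP-D3(BJ)/def2-SVP to PBE0-D3(BJ)/def2-SVP//B3LYP-D3(BJ)/def2-SVP, in electronic energy in the gas phase, raises the barrier, counted from the reactant at its lowest located minimum, by 3.0 kcal/mol.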